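Given the reaction `C[C@@H:2]1[CH:6]=[C:4](Oc2ccccc2)[CH2:9][S:3]1(=O)=O>>C/[CH:2]=[CH:6]/[C:4](Oc1ccccc1)=[CH2:9].O=[S:3]=O`, state how the two carbon-sulfur bonds break, where the transition state lies and how high the barrier stands.

C2 carries a methyl group and is bonded to S3 and to C6. C9 is a bare methylene between S3 and C4. C4 bears the phenoxy group and is joined to C6 by the double bond of the ring. S3 carries two oxygen atoms. The reactant `C[C@@H:2]1[CH:6]=[C:4](Oc2ccccc2)[CH2:9][S:3]1(=O)=O` is a five-membered ring. As drawn, C2-S3 and C9-S3 break, which leaves the diene `[CH2:9]=[C:4](/[CH:6]=[CH:2]/C)Oc1ccccc1` and sulfur dioxide `O=S=O`. C2-C6 rises to a double bond, C4-C9 rises to a double bond, and C6-C4 drops to a single bond. The step drawn here, read from left to right, is a cheletropic loss of sulfur dioxide from a 3-sulfolene to a diene.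

The forecaster reasoned that the step would need no intermediate, and it expected a single continuous stage through one transition state. The forecaster reasoned that the methyl group on C2 would weaken C2-S3 and that C9-S3 at the bare methylene would be the stronger bond. C2-S3 should therefore stretch first, and C9-S3 should follow it. The forecaster argued that the gain from the new conjugated system would arrive only as the ring opened, so the transition state should sit near the middle of the path. The forecaster expected the phenoxy group on C4 and the methyl group on C2 to lower the barrier.

Barriers are counted from the minimum at the reactant end of the path; unless something else is named they are given in electronic energy, in the gas phase, at B3LYP-D3(BJ)/def2-SVP. The bond orders are of Wiberg's kind, in the IAO basis.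

The bonds to watch are C2-S3 and C9-S3, and in the calculation 1% into the stretch of the path in which the bonds change, the electronic energy at B3LYP-D3(BJ)/def2-SVP in the gas phase stands at 5.8 kcal/mol above the minimum at the reactant end of the path; C2-S3 is 1.93 Å long (bond order 0.67), C9-S3 is 1.85 Å long (0.72).

Where does the transition state lie? The transition state comes at 52% of the stretch of the path in which the bonds change. The blind forecast that the transition state would be central holds: judged by how far the bond changes have come, the transition state is central.

How high does it stand? The calculation gives a barrier in electronic energy above the minimum at the reactant end of the path at B3LYP-D3(BJ)/def2-SVP in the gas phase that comes to 17.1 kcal/mol. Beside it stands a barrier in electronic energy above the minimum at the reactant end of the path at ωB97M-V/def2-TZVP//B3LYP-D3(BJ)/def2-SVP in the gas phase that comes to 30.5 kcal/mol. On the height, the blind forecast of 32.0 kcal/mol for the barrier in electronic energy above the minimum at the reactant end of the path at B3LYP-D3(BJ)/def2-SVP in the gas phase came out 14.9 kcal/mol too high.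

Do C2-S3 and C9-S3 change one after the other? C2-S3 reaches half of its change at 45% of the stretch of the path in which the bonds change, and C9-S3 reaches half of its change at 62% of that stretch. The blind forecast that C2-S3 would change before C9-S3 along the path has the numbers leaning its way: they put C2-S3 ahead, though not by enough on every measure for a firm call. As for the shape of the path, the forecast that the path would run in one stage holds: along the path the bonds change in one stage.

Now C2-S3 and C9-S3 once more: 75% into the stretch of the path in which the bonds change, the electronic energy at B3LYP-D3(BJ)/def2-SVP in the gas phase stands at 13.2 kcal/mol above the minimum at the reactant end of the path; C2-S3 is 2.67 Å long (bond order 0.11), C9-S3 is 2.34 Å long (0.28).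

At 75% of that stretch the path is not yet at its end: the energy there lies 14.5 kcal/mol above the minimum at the product end of the path. The step has a reaction energy in electronic energy between the minima at the two ends of the path at B3LYP-D3(BJ)/def2-SVP in the gas phase that comes to -1.3 kcal/mol. On the same geometries the more reliable ωB97M-V/def2-TZVP gives this step a reaction energy of +11.6 kcal/mol. In electronic energy the step is therefore uphill, not downhill.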